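The reactant `[H]/[N:3]=[C:1](N)/[N:6]=[CH:8]/N` is an open chain in which C1 carries an amino group, an imine nitrogen N3 with one hydrogen, and the nitrogen N6. N6 is doubly bonded to C8, a carbon that bears one hydrogen and an amino group of its own. N3 and C8 are thus the two ends of a chain of four atoms, N3, C1, N6 and C8. In the product `N[CH:8]1[N:6]=[C:1](N)[NH:3]1` these ends are joined. The new bond C8-N3 forms and closes a ring of four atoms as drawn. The double bonds change places in the same step: C8-N6 drops to a single bond, C1-N6 rises to a double bond, and C1-N3 drops to a single bond. N3 keeps its hydrogen throughout, and both amino groups stay where they were. At the saddle point the reacting atoms form a ring of four atoms.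

The structures of the saddle point and of the minima on both sides were optimised at B3LYP-D3(BJ)/def2-SVP in the gas phase, and every other level enters as a single point on those structures. How high is the climb to this ring closure? How does the answer depend on the level that is named with it? A convention is needed at this point: energies are given in electronic energy at B3LYP-D3(BJ)/def2-SVP in the gas phase, unless something else is named, and a barrier is counted from the minimum at the reactant end of the path.

The shifts come before the barriers. The level nearest in name to that of the geometry differs from it by the dispersion term alone, and at B3LYP-D3(BJ)/def2-SVP, in electronic energy, the D3(BJ) dispersion term moves the barrier, counted from the minimum at the reactant end of the path, by 0.1 kcal/mol, which counts as about the same. Next in the sequence stands a level with another functional and another basis set, for which the calculation finds that in electronic energy in the gas phase, the change from B3LYP-D3(BJ)/def2-SVP to M06-2X/def2-TZVP//B3LYP-D3(BJ)/def2-SVP moves the barrier, counted from the minimum at the reactant end of the path, by 0.9 kcal/mol, which counts as about the same. For the remaining level, in electronic energy in the gas phase, the change from B3LYP-D3(BJ)/def2-SVP to ωB97M-V/def2-TZVP//B3LYP-D3(BJ)/def2-SVP lowers the barrier, counted from the minimum at the reactant end of the path, by 2.3 kcal/mol.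

The barriers themselves can now be set out in the same sequence of levels. For the closure of the ring, keeping the structures of the saddle point and of the minima on both sides as B3LYP-D3(BJ)/def2-SVP gave them, the barrier in electronic energy above the minimum at the reactant end of the path in the gas phase is 31.4 kcal/mol at B3LYP-D3(BJ)/def2-SVP, 31.3 kcal/mol at B3LYP/def2-SVP, 30.5 kcal/mol at M06-2X/def2-TZVP and 29.1 kcal/mol at ωB97M-V/def2-TZVP.

What does the ring closure cost or return between the two minima? At the level of the geometry the computed answer is a 25.0 kcal/mol reaction energy in electronic energy between the minima at the two ends of the path at B3LYP-D3(BJ)/def2-SVP in the gas phase. With the dispersion term left out, the same structures yield a 25.0 kcal/mol reaction energy in electronic energy between the minima at the two ends of the path at B3LYP/def2-SVP//B3LYP-D3(BJ)/def2-SVP in the gas phase. The third level in the sequence has a 21.5 kcal/mol reaction energy in electronic energy between the minima at the two ends of the path at M06-2X/def2-TZVP//B3LYP-D3(BJ)/def2-SVP in the gas phase. The fourth level assigns the step a 20.7 kcal/mol reaction energy in electronic energy between the minima at the two ends of the path at ωB97M-V/def2-TZVP//B3LYP-D3(BJ)/def2-SVP in the gas phase.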